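On seeing the structures the forecaster thought of a double hydrogen transfer inside one molecule. The reactant is `[H]/[N:4]=[CH:5]\C(O)[CH:3](N)[OH:6]` and the product is `N[C:3](C(O)[CH2:5][NH2:4])=[O:6]`. Reading the drawings: H3 sits on C3 in the reactant and on C5 in the product, and H6 sits on O6 in the reactant and on N4 in the product. So C3-H3 breaks, C5-H3 forms, O6-H6 breaks and N4-H6 forms. C3-O6 rises to a double bond and C5-N4 drops to a single bond. The reacting atoms form a ring of six.

Now the reasoning behind the guesses, kept short. The forecaster reasoned that the move of H6 from oxygen to nitrogen would be geometrically easy. It thought that the move of H3 from one carbon to the other would demand a tight cyclic arrangement around the migrating hydrogen, and it expected this geometric penalty to set the height of the barrier. The forecaster argued that the two transfers should help each other, since loss of H6 would make C3 willing to give up H3 as a hydride. It reasoned that gain of H6 at N4 would make C5 ready to take that hydride. The forecaster judged that the reaction would be strongly downhill, but it expected the barrier to stay high all the same. For the geometry, the forecaster assumed that a hydride-type shift would have its hydrogen roughly equidistant between the two carbons, so the bond from C3 to H3 should be clearly stretched. The bond from O6 to H6 was expected to be less stretched, because the forecaster pictured a good nitrogen acceptor and an easy ring. Weighing a downhill reaction against a well-developed hydride shift, the forecaster concluded that the transition state would be central.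

Next the geometry of the saddle point. The calculation gives 1.35 Å for C5-H3 and 1.91 Å for N4-H6 and 1.59 Å for C3-H3 and 1.01 Å for O6-H6 at the transition state. A note on terms for what comes next: by bond order is meant the Wiberg bond order in the IAO basis, by charge the IAO charge, at B3LYP-D3(BJ)/def2-SVP on the data set's geometries. On the bonds to H3: C3-H3 stands at 65% of its change in bond order at the transition state, and C5-H3 stands at 56% of its change in bond order. On the bonds to H6: O6-H6 stands at 15% of its change in bond order, and N4-H6 stands at 12% of its change in bond order. Comparing the two breaking bonds: C3-H3 is further along than O6-H6 at the transition state. Over the whole set: the four forming and breaking bonds have made 37% of their change in bond order on average at the transition state. The calculation also gives a synchronicity of 0.58 at the transition state. For the charge of the migrating hydrogen it gives 0.03 e on H3 at the transition state, beside 0.34 e on H6.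

Then the energies. Convention for these notes: unless something else is named, an energy here is an electronic energy at B3LYP-D3/TZVP in the gas phase, and a barrier is counted from the reactant as the data set optimised it on its own. The RGD1 data set gives the energies, at B3LYP-D3/TZVP; ours, on the set's geometries, are the bond orders and charges, at B3LYP-D3(BJ)/def2-SVP; the set assigned the saddle point to this reaction with a trained classifier, and it reports no path followed from it at a DFT level. The calculation gives a barrier of 67.5 kcal/mol in electronic energy at B3LYP-D3/TZVP in the gas phase (above the reactant as the data set optimised it on its own). Between the two sides it gives a reaction energy of -23.0 kcal/mol in electronic energy at B3LYP-D3/TZVP in the gas phase (between the molecules of the two sides, each as the data set optimised it on its own). For the back reaction it gives a 90.5 kcal/mol reverse barrier in electronic energy at B3LYP-D3/TZVP in the gas phase (above the product as the data set optimised it on its own).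

Verdicts, item by item. On the barrier: the blind forecast of 42.0 kcal/mol for the barrier in electronic energy at B3LYP-D3/TZVP in the gas phase (above the reactant as the data set optimised it on its own) was 25.5 kcal/mol too low. On the breaking bond at carbon: the blind forecast of 1.35 Å for C3-H3 at the transition state was 0.24 Å too short. On the breaking bond at oxygen: the forecast of 1.15 Å for O6-H6 was 0.14 Å too long, which counts as a hit. On the position of the saddle point: the blind forecast that the transition state would be central does not hold: the saddle point is early.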